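`CC(C)C[C:8]1=[CH:1][CH2:5][S:3][CH:9]=[CH:6]1`

The isobutyl group sits on C8, a ring carbon doubly bonded to C1. C1 is bonded to the saturated methylene carbon C5, and C5 carries the sulfur atom S3. On the other side of the sulfur stands C9, doubly bonded to C6, and C6 closes the ring to C8. The reactant is thus a six-membered ring with one sulfur atom and two carbon-carbon double bonds. The step as drawn is `CC(C)C[C:8]1=[CH:1][CH2:5][S:3][CH:9]=[CH:6]1>>CC(C)C/[C:8]([CH:1]=[CH2:5])=[CH:6]/[CH:9]=[S:3]`. S3-C5 breaks. C5-C1 rises to a double bond, C8-C6 rises to a double bond and S3-C9 rises to a double bond. C1-C8 drops to a single bond and C6-C9 drops to a single bond.

As drawn, from left to right, this step is a six-electron ring opening of a 2H-thiopyran, in which the bond from sulfur to the saturated ring carbon breaks, to an open-chain thiocarbonyl compound with a cis middle double bond.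

The forecaster reasoned that the new carbon-sulfur double bond would be the costly feature of the step. It reasoned that sulfur should form a weak pi bond to carbon because the large sulfur orbital should overlap poorly with the small carbon orbital. The forecaster thought the carbon-sulfur single bond given up would be reasonably strong. It also expected the cyclic reactant to enjoy conjugation of its two double bonds with the sulfur lone pairs. The conjugated open chain was expected to fall short of repaying the single bond and the two carbon-carbon pi bonds given up. The forecaster concluded that the ring opening would be clearly uphill. The barrier was expected to lie above the product, since the transition state should partly break the carbon-sulfur single bond with weak compensating pi stabilisation.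

Here the level is ωB97M-V/def2-TZVP//B3LYP-D3(BJ)/def2-SVP in the gas phase, energies are told in electronic energy and a barrier is measured from the reactant at its lowest located minimum, save where something else is named. For the opening of the ring, the calculation finds a barrier that comes to 31.6 kcal/mol in electronic energy above the reactant at its lowest located minimum at ωB97M-V/def2-TZVP//B3LYP-D3(BJ)/def2-SVP in the gas phase. The blind forecast of 31.0 kcal/mol for the barrier in electronic energy above the reactant at its lowest located minimum at ωB97M-V/def2-TZVP//B3LYP-D3(BJ)/def2-SVP in the gas phase came out 0.6 kcal/mol too low, which counts as a hit.

The count can also begin elsewhere. A second starting point is the minimum at the reactant end of the path, and from there the step has a barrier that comes to 30.2 kcal/mol in electronic energy above the minimum at the reactant end of the path at ωB97M-V/def2-TZVP//B3LYP-D3(BJ)/def2-SVP in the gas phase.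

The level of theory is the next thing to vary. With the saddle point and the minima on both sides kept as optimised at B3LYP-D3(BJ)/def2-SVP, the barrier in electronic energy above the reactant at its lowest located minimum in the gas phase comes to 24.0 kcal/mol at B3LYP-D3(BJ)/def2-SVP, 23.0 kcal/mol at B3LYP/6-31G(d), 24.2 kcal/mol at B3LYP-D3(BJ)/def2-TZVP, 30.6 kcal/mol at M06-2X/def2-TZVP and 31.6 kcal/mol at ωB97M-V/def2-TZVP. Taken one at a time, set against B3LYP-D3(BJ)/def2-SVP, B3LYP/6-31G(d)//B3LYP-D3(BJ)/def2-SVP moves the barrier, counted from the reactant at its lowest located minimum, by 1.0 kcal/mol: the two values count as about the same; both barriers are in electronic energy in the gas phase. Set against B3LYP-D3(BJ)/def2-SVP, B3LYP-D3(BJ)/def2-TZVP//B3LYP-D3(BJ)/def2-SVP moves the barrier, counted from the reactant at its lowest located minimum, by 0.2 kcal/mol: the two values count as about the same; both barriers are in electronic energy in the gas phase. Then, set against B3LYP-D3(BJ)/def2-SVP, M06-2X/def2-TZVP//B3LYP-D3(BJ)/def2-SVP raises the barrier, counted from the reactant at its lowest located minimum, by 6.6 kcal/mol; both barriers are in electronic energy in the gas phase.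

The continuum solvent models come last. At B3LYP-D3(BJ)/def2-SVP, in electronic energy, a conductor-like polarizable continuum model of acetonitrile in place of the gas phase moves the barrier, counted from the reactant at its lowest located minimum, by 0.5 kcal/mol: the two values count as about the same; at B3LYP-D3(BJ)/def2-SVP, in electronic energy, the SMD (solvation model based on density) continuum model of acetonitrile in place of the gas phase moves the barrier, counted from the reactant at its lowest located minimum, by 0.3 kcal/mol: the two values count as about the same. At B3LYP-D3(BJ)/def2-SVP, in electronic energy, a conductor-like polarizable continuum model of toluene in place of the gas phase moves the barrier, counted from the reactant at its lowest located minimum, by 0.2 kcal/mol: the two values count as about the same; at B3LYP-D3(BJ)/def2-SVP, in electronic energy, the SMD (solvation model based on density) continuum model of toluene in place of the gas phase moves the barrier, counted from the reactant at its lowest located minimum, by 0.2 kcal/mol: the two values count as about the same.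

The path ends at the open-chain product. The step shows a reaction energy that comes to 19.5 kcal/mol in electronic energy between the minima at the two ends of the path at B3LYP-D3(BJ)/def2-SVP in the gas phase. The opening carries a reaction energy that comes to 24.9 kcal/mol in electronic energy between the minima at the two ends of the path at ωB97M-V/def2-TZVP//B3LYP-D3(BJ)/def2-SVP in the gas phase. The calculation also gives a reaction energy that comes to 19.3 kcal/mol in electronic energy between the reactant and the product, each at its lowest located minimum at ωB97M-V/def2-TZVP//B3LYP-D3(BJ)/def2-SVP in the gas phase. The blind forecast of 17.0 kcal/mol for the reaction energy in electronic energy between the reactant and the product, each at its lowest located minimum at ωB97M-V/def2-TZVP//B3LYP-D3(BJ)/def2-SVP in the gas phase came out 2.3 kcal/mol too low.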